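`Fc1ccc([C:2]#[N+:7][O-:5])cc1.FC(F)(F)[C:4]#[CH:1]`

What can be seen before any calculation? All five members share the dipole `[O-:5][N+:7]#[C:2]c1ccc(F)cc1`, in which C2 carries the fluorophenyl ring and is bonded to N7, and N7 to O5. Each partner is a terminal alkyne: C1 bears a hydrogen and C4 bears the group that varies. The trifluoromethyl member runs `Fc1ccc([C:2]#[N+:7][O-:5])cc1.FC(F)(F)[C:4]#[CH:1]>>Fc1ccc(-[c:2]2[n:7][o:5][c:4](C(F)(F)F)[cH:1]2)cc1`. Two bonds form, C2-C1 and O5-C4, and the reacting atoms make a ring of five atoms at the transition state. The variation therefore sits directly on a reacting atom. In `[CH:1]#[C:4]OCC` the ethoxy group is joined to C4 through its oxygen. The other four members put a carbon on C4: `[CH:1]#[C:4]C` has a methyl group, `[CH:1]#[C:4]COC` a methoxymethyl group whose oxygen is separated from C4 by a methylene carbon, `C#CC1CC1` a cyclopropyl ring, and `C#CC(F)(F)F` a carbon bearing three fluorines.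

Does that difference reach the barrier, and in what order? One would expect the group on C4 to set the barrier, with the dipole and the new bonds identical throughout. The forecaster reasoned that the dipole would be ambiphilic and that both a strong acceptor and a strong donor on the alkyne would narrow the orbital gap. The trifluoromethyl group should pull the empty alkyne orbital down sharply, and the forecaster expected the lowest barrier there. The ethoxy oxygen should raise the filled alkyne orbital, and the forecaster expected that member next. The methoxymethyl group would lower the empty orbital a little by induction, and the forecaster expected its barrier to come third. Cyclopropyl should raise the filled orbital somewhat, and the forecaster judged that its barrier would stand just below that of methyl. Methyl would leave the largest gap and the highest barrier.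

Before any energy, what exactly is being compared? Unless something else is named, an energy here is an electronic energy at ωB97M-V/def2-TZVP on geometries from B3LYP-D3(BJ)/def2-SVP in the gas phase and a barrier is counted from the separated molecules. The blind forecast that the barriers would rise in the order the trifluoromethyl member, the ethoxy member, the methoxymethyl member, the cyclopropyl member and the methyl member holds as far as the calculation tells them apart: in rising order of the barrier in electronic energy above the separated molecules at ωB97M-V/def2-TZVP//B3LYP-D3(BJ)/def2-SVP in the gas phase: the trifluoromethyl member, 12.6 kcal/mol, and the methoxymethyl member, 13.0 kcal/mol, and the ethoxy member, 13.1 kcal/mol, about the same; the cyclopropyl member, 14.7 kcal/mol, and the methyl member, 14.8 kcal/mol, about the same. The span of the five comes to a range of 2.2 kcal/mol between the lowest and the highest value of the barrier in electronic energy above the separated molecules at ωB97M-V/def2-TZVP//B3LYP-D3(BJ)/def2-SVP in the gas phase in the series.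

How far along the path do these saddle points stand? The meaning of charge and bond order has to be fixed beforehand: charges are IAO charges and bond orders are Wiberg bond orders in the IAO basis, at B3LYP-D3(BJ)/def2-SVP. The transition state is early in all five members. On average the two forming bonds stand at 19% of their change in bond order at the transition state of the trifluoromethyl member, and on average the two forming bonds stand at 17% of their change in bond order at the transition state of the ethoxy member.

Does the reaction energy go along with the barrier here? In rising order of the reaction energy in electronic energy between the separate, relaxed molecules of the two sides at ωB97M-V/def2-TZVP//B3LYP-D3(BJ)/def2-SVP in the gas phase: the ethoxy member, -94.6 kcal/mol; the cyclopropyl member, -86.7 kcal/mol, and the trifluoromethyl member, -86.7 kcal/mol, and the methoxymethyl member, -86.2 kcal/mol, and the methyl member, -85.7 kcal/mol, about the same.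

And the O5-C4 distance at the transition state? The optimised structures have O5-C4 at 2.29 Å at the transition state of the trifluoromethyl member and O5-C4 at 2.37 Å at the transition state of the methoxymethyl member. Beside them stand O5-C4 at 2.40 Å at the transition state of the methyl member, O5-C4 at 2.43 Å at the transition state of the cyclopropyl member and O5-C4 at 2.72 Å at the transition state of the ethoxy member. Among the five members, in three of the five pairs that differ in both, the lower barrier in electronic energy above the separated molecules at ωB97M-V/def2-TZVP//B3LYP-D3(BJ)/def2-SVP in the gas phase goes with the shorter O5-C4 distance at the transition state, in the other two with the longer: the two do not go one way together; in one further pair the barrier differs though that distance does not. What charge sits on C4 at the transition state? In rising order of the charge on C4 at the transition state: the trifluoromethyl member, -0.06 e; the methoxymethyl member, -0.01 e; the cyclopropyl member, 0.02 e, and the methyl member, 0.03 e, about the same; the ethoxy member, 0.19 e. Among the five members, in four of the six pairs that differ in both, the lower barrier in electronic energy above the separated molecules at ωB97M-V/def2-TZVP//B3LYP-D3(BJ)/def2-SVP in the gas phase goes with the more negative charge on C4 at the transition state, in the other two with the more positive: the two do not go one way together. Next come the charges on O5 and C1. In rising order of the charge on O5 at the transition state: the ethoxy member, -0.38 e; the cyclopropyl member, -0.32 e, and the methoxymethyl member, -0.32 e, and the methyl member, -0.32 e, about the same; the trifluoromethyl member, -0.28 e. In rising order of the charge on C1 at the transition state: the ethoxy member, -0.34 e; the cyclopropyl member, -0.26 e, and the methyl member, -0.26 e, and the methoxymethyl member, -0.25 e, about the same; the trifluoromethyl member, -0.19 e.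

One question remains: how evenly do the two new bonds develop? For this the calculation brings a synchronicity of 0.88 at the transition state of the trifluoromethyl member and a synchronicity of 0.83 at the transition state of the methoxymethyl member. The remaining members have a synchronicity of 0.82 at the transition state of the methyl member, a synchronicity of 0.80 at the transition state of the cyclopropyl member and a synchronicity of 0.64 at the transition state of the ethoxy member.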